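A: The bonds to be made and broken come straight off `C[C:1](/[CH:8]=[C:3](/c1cccc(C(F)(F)F)c1)[CH:2]=[CH2:5])=[C:9]=O>>C[C:1]1=[CH:8][C:3](c2cccc(C(F)(F)F)c2)=[CH:2][CH2:5][C:9]1=O`. C9-C5 forms, and nothing breaks outright. Every other change is a change of bond order along one open chain.

B: Walk me along that chain. Which atoms are in it, and what hangs on them?

A: Six carbons, in the sequence C9, C1, C8, C3, C2, C5. The open structure has double bonds at C9-C1, C8-C3 and C2-C5, and C9 also has its double bond to oxygen, which makes that end a ketene. C1 carries a methyl group. C3 carries an aryl ring with a trifluoromethyl group at the meta position. C5 is a methylene end.

B: The two ends of the chain have to meet. How do C1 and C2 stand across the double bond between C8 and C3?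

A: Cis, as drawn, with the aryl ring on the opposite side from C1.

B: Then what does the new bond between C9 and C5 close?

A: A ring of six: C9, C1, C8, C3, C2 and C5.

B: And the double bonds of the chain?

A: C9-C1 drops to a single bond, C8-C3 drops to a single bond, and C2-C5 drops to a single bond. C1-C8 rises to a double bond, and C3-C2 rises to a double bond.

B: So three carbon-carbon double bonds go in, two come out, and the new ring bond makes up the difference. Does any hydrogen move?

A: None. C5 keeps its two hydrogens, and C8 and C2 keep one each. The carbon-oxygen double bond stands on both sides, so the product is a ring ketone, and C5 is the one ring atom with no double bond.

B: How high is the pass to that ring?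

A: Energies are electronic, at B3LYP-D3(BJ)/def2-SVP; the barrier is counted from the minimum at the reactant end of the path; each number in a solvent rests on single points at the gas-phase geometries and is set against the gas phase; 0.5 kcal/mol or less counts as about the same. The calculation gives the ring closure a barrier of 6.4 kcal/mol in the gas phase.

B: For acetonitrile, the conductor-like model lowers the barrier by 0.5 kcal/mol; SMD lowers it by 0.7 kcal/mol: the first counts as about the same as in the gas phase.

A: For toluene, the conductor-like model lowers the barrier by 0.3 kcal/mol; SMD lowers it by 0.5 kcal/mol: both count as about the same as in the gas phase.

B: In the conductor-like model the barrier comes out about the same in acetonitrile and in toluene: 0.2 kcal/mol apart.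

A: Charges are IAO charges. The labelled atoms are the six chain carbons as drawn, C9, C1, C8, C3, C2 and C5, and the bonds that change at them are C9-C5, C1-C8, C3-C2, C9-C1, C8-C3 and C2-C5.

B: The labelled atoms bear about as much charge, whatever its sign, at the transition state as at the reactant end of the path. Of every 100 steps computed alike whose labelled atoms bear about as much charge, signs aside, at the transition state, acetonitrile in the conductor-like model lowers the barrier in 46, leaves it about the same in 36 and raises it in 18: this step is one of the 36 with about the same barrier; in SMD acetonitrile lowers this step's barrier.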